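The question is which bonds change in the rearrangement below and what margin a further step of its class calls for. Read off the drawing of `[H]/N=[C:3](/[N:5]=[C:6]=O)[NH:2]N>>N=[C:3]=[N:5][C:6](=O)[NH:2]N`, C3 carries three nitrogen groups: an imino group with its N-H bond, the hydrazino group through N2, and the isocyanate group through N5, whose carbon C6 bears the oxygen. The class of this step gathers steps that start from one molecule, drawn from a public data set and recomputed at one level, in each of which, as here, a carbon-nitrogen bond forms, a carbon-nitrogen bond breaks, a carbon-nitrogen single bond becomes a double bond and a carbon-nitrogen double bond becomes a single bond. The class takes in which changing bonds share an atom and leaves out all else in a structure; in size the members go up to 10 non-hydrogen atoms. The reactant `[H]/N=[C:3](/[N:5]=[C:6]=O)[NH:2]N` is an open chain with no ring as drawn. C3 is double-bonded to the imino nitrogen and singly bonded to N2 and N5, while N5 is double-bonded to C6. N2 bears one hydrogen and a terminal amino group. N2-C6 forms, and this new bond puts the hydrazino group on the carbon of the former isocyanate group. N2-C3 breaks in the same step. N5-C6 drops to a single bond, and C3-N5 rises to a double bond. At the saddle point the reacting atoms N2, C3, N5 and C6 form a ring of four atoms. The product `N=[C:3]=[N:5][C:6](=O)[NH:2]N` is a carbodiimide with an N-H end: C3 now bears two double bonds, one to the imino nitrogen and one to N5, and C6 is a carbonyl carbon bearing N5 and N2. In this class one molecule passes through the saddle point; its barriers here are measured from the minimum at the reactant end of the path, at B3LYP-D3(BJ)/def2-SVP, gas phase, on that level's own geometries and harmonic frequencies. Zero-point energy is what a molecule's vibrations keep at absolute zero; a barrier takes in its change from starting point to saddle point. This step has an electronic barrier of 32.8 kcal/mol; with zero-point energy it stands at 31.9 kcal/mol: a correction of -0.9 kcal/mol. 99 of this class's steps give a median correction of -1.6 kcal/mol; their middle four fifths span -2.5 kcal/mol to -0.8 kcal/mol; the step told here lies inside that range. The rule to carry over: electronic barrier less 1.6 kcal/mol gives the barrier with zero-point energy, within 0.9 kcal/mol for at least four in five counted steps. What the median correction gives here, 31.2 kcal/mol, misses the computed 31.9 kcal/mol by 0.7 kcal/mol: inside the margin.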